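`Br[C:5]([CH:4]=[CH2:7])=[CH2:2].FC(F)(F)[CH:1]=[O:6]`

Look at the reacting atoms in the drawing, and you find a methylene end at C2, another at C7, a trifluoromethyl group and a hydrogen on C1, and a bromine on C5, the neighbour of C2: `Br[C:5]([CH:4]=[CH2:7])=[CH2:2].FC(F)(F)[CH:1]=[O:6]>>FC(F)(F)[C@@H:1]1[CH2:7][CH:4]=[C:5](Br)[CH2:2][O:6]1`. The step drawn here, read from left to right, is a hetero-Diels-Alder reaction of a diene with a heterodienophile.

What do you have on the left? Two molecules. One is a chain of four carbons, `[CH2:7]=[CH:4][C:5](=[CH2:2])Br`, with double bonds C7-C4 and C5-C2 on either side of the single bond between C4 and C5, and one hydrogen on C4. The other is trifluoroacetaldehyde, `[O:6]=[CH:1]C(F)(F)F`, whose carbonyl carbon C1 is double-bonded to O6. On the right you have one molecule, `FC(F)(F)[C@@H:1]1[CH2:7][CH:4]=[C:5](Br)[CH2:2][O:6]1`, a ring of six atoms, five carbons and one oxygen, with one carbon-carbon double bond. C1 is a stereocentre there, drawn with one configuration.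

What is new on the product side? C7-C1 forms, a carbon-carbon bond, and C2-O6 forms, a carbon-oxygen bond. What is gone? No pair of bonded atoms comes apart. C7-C4 drops to a single bond, as do C5-C2 and C1-O6, and C4-C5 rises to a double bond.

Reaction energies are differences between the separate, relaxed molecules of the two sides; the two levels differ in how the energy is computed, not in the structures: the geometries are those of B3LYP-D3(BJ)/def2-SVP; all energies are electronic energies in the gas phase. From B3LYP/def2-SVP to B3LYP-D3(BJ)/def2-SVP this step's reaction energy goes from -31.2 kcal/mol to -36.5 kcal/mol; that is a shift of -5.3 kcal/mol. For this class (648 counted steps), the same change of level shifts the reaction energy by -6.7 kcal/mol in the median, by -8.3 kcal/mol to -5.1 kcal/mol in eight of ten; this step is among those counted and lies inside that span. As to a further step of the class, the reaction energy at B3LYP-D3(BJ)/def2-SVP is estimated as the one at B3LYP/def2-SVP less 6.7 kcal/mol, allowing 1.6 kcal/mol, as far as that span reaches from the median; the margin tells how well the one level can stand in for the other in this class, not how accurate either is. Worked on this step, -31.2 kcal/mol less 6.7 kcal/mol makes -37.9 kcal/mol, against -36.5 kcal/mol at B3LYP-D3(BJ)/def2-SVP; the two values lie 1.4 kcal/mol apart, inside the margin.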